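What could the forecaster see, and what was hidden from it? It saw two drawn molecules, the product, and which bonds change. It saw no length, no energy and no bond order. Partner A is `[CH2:4]=[CH:5]/[CH:1]=[CH:9]/Br`, which bears C1, C4, C5 and C9, and partner B is `C=CC(=O)[CH:2]=[CH2:3]`, which bears C2 and C3. On the drawings, C4-C3 forms and C9-C2 forms, and a ring of six carbon atoms stands in the product. C9 carries the bromine, C2 carries the ketone group, and C4 and C3 are methylene ends.

How did it get from there to lengths? The forecaster reasoned that the bond between the two substituted carbons should trail the bond between the two methylene ends. It reasoned that the polarization of the ketone-bearing alkene toward its unsubstituted end would push the same way. The methylene bond was therefore expected to be the tighter of the two at the saddle point. How did it get to a barrier? The forecaster thought that the ketone would help the alkene somewhat, and that the bromine would take some electron density out of the other partner. It reasoned that bringing two molecules together should add an entropy cost on top. As for the position of the saddle point, the forecaster argued that both new bonds would still be long and that the reaction should release energy, so it expected an early transition state.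

What has to be known to begin with? That the located structure is a true saddle point: it has a single imaginary frequency of 460i cm-1. Then the geometry. The optimised structure has C4-C3 measuring 2.01 Å at the transition state. The forecast of 2.22 Å for C4-C3 came out 0.21 Å too long. And the other new bond? The same structure shows C9-C2 measuring 2.65 Å. For this distance, the forecast of 2.52 Å for C9-C2 came out 0.13 Å too short, which counts as a hit.

Lengths alone do not tell how much bonding exists, and a definition is needed for that: by bond order is meant the Wiberg bond order in the IAO basis, by charge the IAO charge, at B3LYP-D3(BJ)/def2-SVP. On that scale C4-C3 has covered 48% of the way to its product bond order at the transition state, and C9-C2 has covered 18% of the way to its product bond order. On average the two forming bonds stand at 33% of their change in bond order. On where the saddle point lies, the blind forecast that the transition state would be early holds: the saddle point is early.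

How high is the climb? A convention must be fixed beforehand: barriers are counted from the separated molecules; unless something else is named they are given in free energy (low modes after Grimme, 1 M), in the gas phase, at ωB97M-V/def2-TZVP//B3LYP-D3(BJ)/def2-SVP. How much does the answer depend on the method? A cheap treatment of the same structures yields a barrier in free energy (low modes after Grimme, 1 M) above the separated molecules at B3LYP-D3(BJ)/def2-SVP in the gas phase that comes to 20.7 kcal/mol. A variant of it arrives at a barrier in free energy (low modes after Grimme, 1 M) above the separated molecules at B3LYP/6-31G(d)//B3LYP-D3(BJ)/def2-SVP in the gas phase that comes to 32.0 kcal/mol. The reference treatment leaves a barrier in free energy (low modes after Grimme, 1 M) above the separated molecules at ωB97M-V/def2-TZVP//B3LYP-D3(BJ)/def2-SVP in the gas phase that comes to 28.1 kcal/mol. Against that value, the blind forecast of 25.5 kcal/mol for the barrier in free energy (low modes after Grimme, 1 M) above the separated molecules at ωB97M-V/def2-TZVP//B3LYP-D3(BJ)/def2-SVP in the gas phase came out 2.6 kcal/mol too low.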